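`O=[CH:3]C[C:6](O)=[O:1].[NH3:2]`

Which bonds change when ammonia is laid beside the aldehyde acid in this chain of two computed steps, and how high does each barrier stand?

Look at C3-Ha, the carbon-hydrogen bond of the aldehyde group in `O=CCC(=O)O`: the opening step breaks it. Written with labels, the molecule is `O[C:6](C[CH:3]=[O:4])=[O:1]`. C3 is the aldehyde carbon; it is doubly bonded to O4 and bears Ha. A methylene group stands between the aldehyde carbon and the acid carbon. That acid carbon is C6, doubly bonded to O1 and singly bonded to a hydroxyl oxygen that has no label. The partner is ammonia, `N`, written `[NH3:2]`: N2 bears Hb and two hydrogens without labels.

Which of these atoms find new neighbours in the first step? In step 1 C6-Ha and C3-N2 and O1-Hb form and C3-Ha and N2-Hb break. Name the atoms in turn: C3, N2, Hb, O1, C6, Ha. At the transition state these reacting atoms form a ring of six atoms.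

The product side is one molecule, `NC(=O)CC(O)O`, with labels `O[CH:6](C[C:3](=[O:4])[NH2:2])[OH:1]`. Read the change off the drawing. C3 is an amide carbon here: bonded to N2, doubly bonded to O4, and bonded to the methylene group. C6 bears Ha and two hydroxyl groups, one of them built from O1 and Hb. The C6-O1 bond drops to a single bond. The drawn product has no ring.

How far has each of these bonds come at the saddle point? A word on terms: by bond order is meant the Wiberg bond order in the IAO basis, by charge the IAO charge, at B3LYP-D3(BJ)/def2-SVP on the data set's geometries. For the three bonds that form, the calculation finds C3-N2 with a bond order of 0.76 at the saddle point of step 1, C6-Ha with a bond order of 0.44 and O1-Hb with a bond order of 0.19. Among the bonds that break there are C3-Ha with a bond order of 0.29 and N2-Hb with a bond order of 0.70. The carbon-oxygen bond of the acid group appears as C6-O1 with a bond order of 1.39. And the distances? The optimised structure has lengths of 1.50 Å for C6-Ha and 1.59 Å for C3-N2 and 1.57 Å for O1-Hb and 1.67 Å for C3-Ha and 1.09 Å for N2-Hb.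

How high does this saddle point stand?

The energies are electronic energies, without zero-point or thermal corrections; the level is B3LYP-D3/TZVP, the medium the gas phase; a barrier counts from the side before its step, each molecule optimised on its own. The energies are the RGD1 data set's own, at B3LYP-D3/TZVP; the set tied each saddle point to its reaction by a trained classifier and reports no path followed from any of them at a DFT level; bond orders and charges are ours, at B3LYP-D3(BJ)/def2-SVP on its geometries. The data set lists step 2 in the opposite direction: there the side told here as the reactant is listed as the product, and the barrier told here is counted from the data set's own energies of the saddle point and of that side.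

In the calculation this comes to a barrier of 55.3 kcal/mol for step 1. Between the two sides the computed difference is a reaction energy of -15.7 kcal/mol for step 1. For the way back there is a reverse barrier of 71.0 kcal/mol for step 1.

Labels run through the whole chain; which of several like atoms carries a label into the next step is our convention and no finding.

Now the second step, whose reactant is the one molecule `NC(=O)CC(O)O`. In its labelled drawing, `O[CH:6](C[C:3](=[O:4])[NH2:2])[OH:1]`, C6 bears Ha, O1 bears Hb, and C3 is doubly bonded to O4. What changes among these atoms? In step 2 C3-Ha and O4-Hb form and C6-Ha and O1-Hb break. Name them in turn: C6, Ha, C3, O4, Hb, O1. At the transition state these reacting atoms form a ring of six atoms.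

The product is `NC(O)CC(=O)O`, with labels `O[C:6](C[CH:3]([OH:4])[NH2:2])=[O:1]`. In it C3 is singly bonded to N2, Ha, O4 and the methylene group, and O4 bears Hb, which gives a hydroxyl group on that carbon. The C3-O4 bond drops to a single bond. The C6-O1 bond rises to a double bond. C6 is the carbon of an acid group in this drawing, with the unlabelled hydroxyl group on it.

How far have the bonds come at this saddle point? The two bonds that form appear as C3-Ha with a bond order of 0.31 at the saddle point of step 2 and O4-Hb with a bond order of 0.66. The two that break appear as C6-Ha with a bond order of 0.44 and O1-Hb with a bond order of 0.19. The two carbon-oxygen bonds come out as C3-O4 with a bond order of 1.21 and C6-O1 with a bond order of 1.41. This geometry has lengths of 1.49 Å for C6-Ha and 1.59 Å for O1-Hb and 1.69 Å for C3-Ha and 1.03 Å for O4-Hb.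

And the energies? Computed for it is a barrier of 62.7 kcal/mol for step 2. The two sides of the step differ by a reaction energy of 4.3 kcal/mol for step 2. The way back has a reverse barrier of 58.3 kcal/mol for step 2.

What has changed by the labels from one side of the chain to the other? From the first structure to the last, by the labels: C3-N2 and O4-Hb are there at the end and were not at the start; N2-Hb was there at the start and is not at the end; C6-Ha and O1-Hb form and break again on the way; C3-Ha breaks and forms again on the way.

The numbers do not say that a molecule would take this road: the data set holds each step as an entry of its own, and the joining is ours: one entry's product is the next entry's reactant, and its energies in the two entries agree within 0.05 kcal/mol.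

The first group of statements sets the two barriers against each other and asks where the top of the chain lies. Judged by electronic energy, step 2 is the slowest step of this chain: its barrier, 62.7 kcal/mol, is the largest, and it is also the largest rise to any later saddle point. The slowest step of this chain is not its highest point: step 2 has the largest barrier, and the highest point is the saddle point of step 1. On the top itself: no point of this chain lies higher than the saddle point of step 1, 55.3 kcal/mol above the starting molecules.

The second group is about heights counted over the whole chain of steps. This chain ends 11.4 kcal/mol below the starting molecules. The saddle point of step 2 lies 47.0 kcal/mol above the starting molecules: the product of step 1 lies 15.7 kcal/mol below the starting molecules, and step 2's barrier of 62.7 kcal/mol comes on top of that.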